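Here is the step, and I want you to begin with the groups on its reacting atoms: `F[C:6][F:1].CC[C:5]#[C:9]C1OCCO1>>CC[C:5]1=[C:9](C2OCCO2)[C@@:6]1(F)[F:1]`. As drawn, from left to right, this step is an addition of a singlet carbene to an alkyne (a cyclopropene forms). Two molecules stand on the left and one on the right, so take them in turn. What is the carbene? It is difluorocarbene: C6 carries two fluorines, one of them labelled F1, and no other atom. What is the alkyne? Its triple bond runs between C5 and C9, and each of these carbons carries one group. On C5 you find an ethyl group. On C9 you find a cyclic acetal, attached through the carbon that stands between its two oxygens. Count that ring and you reach five atoms, three carbons and two oxygens. Now look at the right-hand side, where the single molecule is the cyclopropene. Which bonds are new? C6-C5 forms and C6-C9 forms, one from the carbene carbon to each alkyne carbon. Which bonds are gone? You will find none broken in the drawing. C5-C9 is drawn as a triple bond on the left and as a double bond on the right. The new ring is made of C5, C9 and C6. The comparison is of electronic energies in the gas phase; a reaction energy is the difference between the separate, relaxed molecules of the two sides; the geometries come from B3LYP-D3(BJ)/def2-SVP and stay the same at both levels. At B3LYP-D3(BJ)/def2-SVP this step's reaction energy is -59.4 kcal/mol; at ωB97M-V/def2-TZVP it is -52.6 kcal/mol: a shift of +6.8 kcal/mol. Over 239 counted steps of this class, shifts run from +5.0 kcal/mol to +7.3 kcal/mol in eight cases of ten, with a median of +6.1 kcal/mol; this step is among those counted and lies inside that span. For a further step in this class, the reaction energy at ωB97M-V/def2-TZVP is estimated as the one at B3LYP-D3(BJ)/def2-SVP plus 6.1 kcal/mol, allowing 1.2 kcal/mol, as far as that span reaches from the median; what the margin covers is the shift's spread among the counted steps, not the error of either level. For this step the rule yields -59.4 kcal/mol plus 6.1 kcal/mol, that is -53.3 kcal/mol, where ωB97M-V/def2-TZVP gives -52.6 kcal/mol; the difference, 0.7 kcal/mol, is inside the margin.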